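What does "the barrier" of this step mean, and how high is it?

Start with the drawing: `FC(F)[CH2:6][OH:5].c1coc(C[CH:1]=[O:7])c1>>FC(F)[CH:6]=[O:5].c1coc(C[CH2:1][OH:7])c1`. In the alcohol, C6 carries the difluoromethyl group, the hydroxyl oxygen O5 with its H5, and H6. In the aldehyde, C1 is double-bonded to O7 and joined to a methylene group that links it to a furan ring. Reading across the arrow, H6-C1 forms, H5-O7 forms, H6-C6 breaks and O5-H5 breaks. C6-O5 rises to a double bond, and C1-O7 drops to a single bond.

The step drawn here, read from left to right, is an uncatalysed transfer of two hydrogens from an alcohol to a carbonyl group.

One aldehyde is traded for another, so one would expect the energy of the step to hang on how the substituents treat each carbonyl. The forecaster reasoned that a carbonyl beside the difluoromethyl group should be destabilised, and that the furylmethyl group should have no such effect. Making the fluorinated carbonyl would therefore cost energy. The forecaster expected the hydride move between two carbons to be intrinsically demanding with no metal or acid at hand. It reasoned that the fluorines should make H6 leave reluctantly. It also reasoned that the energy cost of the step should push the transition state higher.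

Now we need a convention for the numbers. Unless something else is named, barriers are counted from the separated molecules and given in electronic energy, in the gas phase, at ωB97M-V/def2-TZVP//B3LYP-D3(BJ)/def2-SVP. On that footing the calculation gives a barrier that comes to 30.9 kcal/mol above the separated molecules, in electronic energy at ωB97M-V/def2-TZVP//B3LYP-D3(BJ)/def2-SVP in the gas phase. The blind forecast of 42.0 kcal/mol for the barrier in electronic energy above the separated molecules at ωB97M-V/def2-TZVP//B3LYP-D3(BJ)/def2-SVP in the gas phase came out 11.1 kcal/mol too high.

That is one barrier of several, so let us go through the kinds of energy. Zero-point energy is the vibrational energy that a molecule keeps even at absolute zero. Including it, we arrive at a barrier that comes to 28.1 kcal/mol above the separated molecules, in electronic energy with zero-point energy at ωB97M-V/def2-TZVP//B3LYP-D3(BJ)/def2-SVP in the gas phase. Enthalpy brings a barrier that comes to 27.5 kcal/mol above the separated molecules, in enthalpy at ωB97M-V/def2-TZVP//B3LYP-D3(BJ)/def2-SVP in the gas phase. Free energy then brings a barrier that comes to 40.3 kcal/mol above the separated molecules, in free energy (harmonic, 1 atm) at ωB97M-V/def2-TZVP//B3LYP-D3(BJ)/def2-SVP in the gas phase. The treatment of low modes gives a barrier that comes to 41.6 kcal/mol above the separated molecules, in free energy (low modes after Grimme, 1 atm) at ωB97M-V/def2-TZVP//B3LYP-D3(BJ)/def2-SVP in the gas phase. Passing to the other standard state, we reach a barrier that comes to 38.4 kcal/mol above the separated molecules, in free energy (harmonic, 1 M) at ωB97M-V/def2-TZVP//B3LYP-D3(BJ)/def2-SVP in the gas phase. With both changes in place, the calculation has a barrier that comes to 39.7 kcal/mol above the separated molecules, in free energy (low modes after Grimme, 1 M) at ωB97M-V/def2-TZVP//B3LYP-D3(BJ)/def2-SVP in the gas phase.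

Next, keep the geometries and change the level of theory. The barrier in electronic energy above the separated molecules in the gas phase, always with the saddle point and the minima on both sides as optimised at B3LYP-D3(BJ)/def2-SVP, comes to 22.3 kcal/mol at B3LYP-D3(BJ)/def2-SVP, 30.2 kcal/mol at B3LYP/6-31G(d), 29.1 kcal/mol at M06-2X/6-31G(d), 30.0 kcal/mol at ωB97X-D/6-311+G(d,p) and 30.9 kcal/mol at ωB97M-V/def2-TZVP. Taken one at a time, in electronic energy in the gas phase, the change from B3LYP-D3(BJ)/def2-SVP to B3LYP/6-31G(d)//B3LYP-D3(BJ)/def2-SVP raises the barrier, counted from the separated molecules, by 7.9 kcal/mol. Likewise, in electronic energy in the gas phase, the change from B3LYP-D3(BJ)/def2-SVP to M06-2X/6-31G(d)//B3LYP-D3(BJ)/def2-SVP raises the barrier, counted from the separated molecules, by 6.8 kcal/mol. Finally, in electronic energy in the gas phase, the change from B3LYP-D3(BJ)/def2-SVP to ωB97X-D/6-311+G(d,p)//B3LYP-D3(BJ)/def2-SVP raises the barrier, counted from the separated molecules, by 7.7 kcal/mol.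

Where does the step lead? The path ends with a reaction energy of 8.0 kcal/mol between the minima at the two ends of the path, in electronic energy at ωB97M-V/def2-TZVP//B3LYP-D3(BJ)/def2-SVP in the gas phase. Beside it stands a reaction energy of 8.0 kcal/mol between the minima at the two ends of the path, in electronic energy at B3LYP-D3(BJ)/def2-SVP in the gas phase. Last comes a reaction energy of 6.0 kcal/mol between the separate, relaxed molecules of the two sides, in electronic energy at ωB97M-V/def2-TZVP//B3LYP-D3(BJ)/def2-SVP in the gas phase. The blind forecast of 6.0 kcal/mol for the reaction energy in electronic energy between the separate, relaxed molecules of the two sides at ωB97M-V/def2-TZVP//B3LYP-D3(BJ)/def2-SVP in the gas phase came out exactly right, which counts as a hit.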